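The forecaster could see the structures, the bonds that change, the level and the medium. It could see no length, no energy and no bond order from the calculation. I start where it started, with the drawing: `C1CC1[N+:2](=[CH2:5])[O-:1].FC(F)(F)[CH:7]=[CH2:9]>>FC(F)(F)[C@H:7]1[O:1][N:2](C2CC2)[CH2:5][CH2:9]1`.

The step drawn here, read from left to right, is a 1,3-dipolar cycloaddition of a nitrone to an alkene.

Partner A is `[CH2:5]=[N+:2]([O-:1])C1CC1`, which bears O1, N2 and C5, and partner B is `[CH2:9]=[CH:7]C(F)(F)F`, which bears C7 and C9.

I read the atoms one at a time. C5 carries two hydrogens and is double-bonded to N2. N2 carries the cyclopropyl ring and a formal plus charge. O1 carries the formal minus charge. On the other side, C7 carries the trifluoromethyl group and is double-bonded to C9. Now the changes. C5-C9 forms. O1-C7 forms. C5-N2 drops to a single bond. C9-C7 drops to a single bond. The product ring holds five atoms: O1, N2, C5, C9 and C7. That much is certain from the drawing alone.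

Now I follow the forecaster, one step at a time. The forecaster reasoned that the trifluoromethyl group would lower the empty orbital of the alkene. That should make partner B a good match for the nitrone carbon C5. The forecaster judged that induction alone would do this work, and that the acceleration would be moderate. It expected a barrier somewhat below that of an unactivated alkene. The forecaster reasoned that the main orbital interaction would lie along C5-C9, so that bond should be the shorter one at the transition state. It expected O1-C7 to be longer, with C7 the substituted carbon and oxygen mistakenly taken for the weaker nucleophilic end, though in a nitrone oxygen is the more nucleophilic end. The forecaster argued that the step would be strongly exothermic, with two sigma bonds gained for two pi bonds. The forecaster concluded that the transition state would be early, with long forming bonds and reactant-like fragments.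

I set that aside and open the calculation. I begin with the path itself. The path runs in one stage. The transition state is exo, and its reacting atoms form a ring of five atoms. The optimised structure has a single imaginary frequency of 391i cm-1. Of the stretching of the two forming bonds in the imaginary mode, C5-C9 makes up 76%.

Geometry next, one bond at a time. I take C5-C9 and look at its distance. The saddle point has a C5-C9 distance of 2.08 Å at the transition state. The forecast of 2.15 Å for C5-C9 came out 0.07 Å too long, which counts as a hit.

Now I take O1-C7. The same structure has an O1-C7 distance of 2.17 Å. The forecast of 2.30 Å for O1-C7 came out 0.13 Å too long, which counts as a hit.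

I want a yardstick for those distances. The finished ring supplies it, with a C5-C9 distance of 1.54 Å at the product end of the path and an O1-C7 distance of 1.43 Å.

Distances are one measure of a bond. Bond orders are another, and I turn to them now. By bond order is meant the Wiberg bond order in the IAO basis, by charge the IAO charge, at B3LYP-D3(BJ)/def2-SVP. The two new contacts show a C5-C9 bond order of 0.45 at the transition state and an O1-C7 bond order of 0.32. The old framework of the two partners shows a C5-N2 bond order of 1.33, a C9-C7 bond order of 1.50 and an N2-O1 bond order of 1.24.

How far along is the step at this point? C5-C9 has covered 44% of the way to its product bond order, and O1-C7 has covered 32% of the way to its product bond order. The two forming bonds have made 38% of their change in bond order on average. The blind forecast that the transition state would be early holds: this is an early transition state.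

Now the orbitals. I write down each partner in turn. Partner A has the HOMO of partner A at -6.1 eV at B3LYP-D3(BJ)/def2-SVP and the LUMO of partner A at -0.7 eV at B3LYP-D3(BJ)/def2-SVP. Partner B has the HOMO of partner B at -8.4 eV at B3LYP-D3(BJ)/def2-SVP and the LUMO of partner B at -0.9 eV at B3LYP-D3(BJ)/def2-SVP. Which pairing has the narrow gap? The gap from the HOMO of partner A to the LUMO of partner B at B3LYP-D3(BJ)/def2-SVP, 5.3 eV, is smaller than the gap from the HOMO of partner B to the LUMO of partner A at B3LYP-D3(BJ)/def2-SVP, 7.7 eV.

That leaves the energies, and I fix their frame before I touch one. What follows is electronic energy at ωB97M-V/def2-TZVP on geometries from B3LYP-D3(BJ)/def2-SVP in the gas phase, with each barrier counted from the separated molecules, wherever nothing else is named. The step as a whole has a reaction energy of -36.9 kcal/mol between the separate, relaxed molecules of the two sides, in electronic energy at ωB97M-V/def2-TZVP//B3LYP-D3(BJ)/def2-SVP in the gas phase.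

Then the price of reaching the saddle point, partner by partner. Partner A pays an electronic distortion energy of partner A of 13.5 kcal/mol at B3LYP-D3(BJ)/def2-SVP in the gas phase. Partner B pays an electronic distortion energy of partner B of 9.7 kcal/mol at B3LYP-D3(BJ)/def2-SVP in the gas phase. Their contact brings an electronic interaction energy of -18.6 kcal/mol between the two distorted partners at the transition state at B3LYP-D3(BJ)/def2-SVP in the gas phase. The 13.5 kcal/mol of electronic energy to distort partner A, the 9.7 kcal/mol of electronic energy to distort partner B and the electronic interaction energy of -18.6 kcal/mol between them add up to the barrier of 4.6 kcal/mol in electronic energy above the separated molecules at B3LYP-D3(BJ)/def2-SVP in the gas phase.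

One height is still open, and I commit to it now. The step carries a barrier that comes to 10.3 kcal/mol above the separated molecules, in electronic energy at ωB97M-V/def2-TZVP//B3LYP-D3(BJ)/def2-SVP in the gas phase. The blind forecast of 14.0 kcal/mol for the barrier in electronic energy above the separated molecules at ωB97M-V/def2-TZVP//B3LYP-D3(BJ)/def2-SVP in the gas phase came out 3.7 kcal/mol too high.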